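`[Ni:2](<-[C:1]1N(c2c(C)cc(C)cc2C)CCN1c1c(cc(C)cc1C)C)([Br:4])[CH2:6][CH2:5]c1oc(cc1)CN1C(=O)CSC21CCN(C(CCl)=O)CC2>>[NiH:2]<-1([Br:4])(<-[CH2:6]=[CH:5]1c1oc(cc1)CN1C(=O)CSC21CCN(CC2)C(=O)CCl)<-[C:1]1N(c2c(C)cc(cc2C)C)CCN1c1c(C)cc(C)cc1C`

At one end of the drawing a chloroacetyl group sits on the nitrogen of a six-membered piperidine ring. A spiro carbon joins this ring to a five-membered thiazolidinone ring, which holds a sulfur atom, a methylene group, a carbonyl group and a nitrogen atom. That nitrogen carries a methylene link to a furan ring, and the furan carbon on the other side of the ring oxygen is bonded to C5. C5 bears H5 and is bonded to C6, the carbon that carries the metal, Ni2. In kind, the step is a beta-hydride elimination at nickel. As drawn, Ni2-H5 forms while C5-H5 breaks; C5 joins Ni2 as part of the bound alkene. The neural network potential OrbMol v2 provided both geometries and energies. An arrow in the drawing marks a ligand atom that lends electrons to the metal, and arrows from neighbouring carbons stand together for one side-on hold. What else does the metal carry at the start? In the starting complex Ni2 holds a dimesityl imidazolidinylidene carbene and bromide. Does H5 already touch the metal before the step begins? At the start H5 and C5 are held by Ni2 in an agostic contact that is not drawn. Which atoms stand across the metal from each other, and were other arrangements computed? At the start C6 stands across Ni2 from C1, at the end the former H5 from Br4, and no rearranged form was examined. Which spin state does the complex carry? The complex was taken as a singlet throughout. How far does the moving hydrogen sit from its partners at each point? In the reactant form Ni2-H5 is 1.63 Å, at the saddle point 1.45 Å, in the product form 1.44 Å. In the reactant form C5-H5 reads 1.22 Å. Which distances follow along the chain carbons? Ni2-C5 is 2.12 Å in the reactant form. In the reactant form Ni2-C6 is 1.88 Å, at the transition state 1.99 Å. At the saddle point C6-C5 reads 1.40 Å; it is 1.48 Å in the reactant form and 1.36 Å in the product form. And what of the ligand atoms on the metal? At the transition state Ni2-Br4 stands at 2.36 Å; it is 2.30 Å in the reactant form and 2.40 Å in the product form. In the reactant form Ni2-C1 is 1.95 Å, at the transition state 1.90 Å, in the product form 1.87 Å. The saddle-point length of C5-H5 is left out, as the method fixes it less well. OrbMol v2 approximates ωB97M-V/def2-TZVPD, and a small network trained at that level on similar steps corrected the electronic energies. How much energy does the step cost? The scale is gas-phase electronic energy, from the first minimum. The step takes a climb of 3.6 kcal/mol to the saddle point. The barrier comes from one initial conformer. The end lies 1.3 kcal/mol above the start. In one direction, forward or back, the barrier is near the method's error. Zero-point energy is missing from the electronic energies, while a hydrogen moves in this step.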